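`CC[C:7]#[N+:6][CH2-:3].Fc1cc(F)cc([C:4]#[N:5])c1`

An ethyl group sits on C7 of the ylide `CC[C:7]#[N+:6][CH2-:3]`, and a phenyl ring carrying two fluorines sits on C4 of the nitrile `Fc1cc(F)cc([C:4]#[N:5])c1`; the right-hand side of the drawing is the single molecule `CC[C:7]1=[N:6][CH2:3][N:5]=[C:4]1c1cc(F)cc(F)c1`. The step drawn here, read from left to right, is a 1,3-dipolar cycloaddition of a nitrile ylide to a cyano group. I read the ylide as a short chain with a formal plus on N6 and a formal minus on C3, the methylene end, which has no substituent beyond its two hydrogens. The opposite end of that chain is C7, a carbon that is part of a triple bond. The nitrile is a benzonitrile whose fluorines stand on the two ring positions meta to the cyano group; C4 is the carbon of that group and N5 its bare nitrogen end. Two bonds form: C7-C4 ties the ethyl-bearing carbon to the aryl-bearing carbon, and C3-N5 ties the methylene to the cyano nitrogen. C4-N5, a triple bond on the left, is a double bond on the right, and the triple bond at C7 has likewise become a double bond. No atom is lost from either molecule. The product is a five-membered ring of three carbons and two nitrogens. Its saturated carbon, C3, stands between N5 and N6, and the formal charges of the ylide are gone: every atom of the product is drawn neutral. Both reaction energies are differences between the separate, relaxed molecules of the two sides, product side less reactant side; geometries, harmonic frequencies and energies are all computed at B3LYP-D3(BJ)/def2-SVP in the gas phase; throughout this class two molecules become one; 298.15 K, every species an ideal gas at 1 atm. The electronic reaction energy of this step, -64.1 kcal/mol, becomes -45.5 kcal/mol in free energy: the correction amounts to +18.6 kcal/mol. +14.7 kcal/mol is the entropy term by itself: two freely moving molecules have become one, which trades translation and rotation for vibration; the remaining +3.9 kcal/mol of the correction comes from zero-point energy and thermal enthalpy. Whatever the class, over 22,021 computed steps in which two molecules become one, the largest with 28 non-hydrogen atoms, the correction has a median of +18.1 kcal/mol, and four in five lie between +16.1 kcal/mol and +19.7 kcal/mol; where no class is known, add 18.1 kcal/mol to the electronic reaction energy and keep a margin of 2.0 kcal/mol. That margin comes from the classes counted, most of them cycloadditions, and does not hold for every class: many steps that join two molecules add only about 15 kcal/mol. For the 39 steps counted in this class alone the correction has a median of +18.8 kcal/mol and spans +18.3 kcal/mol to +19.8 kcal/mol in four cases of five; this step lies inside that range. With the class known, add 18.8 kcal/mol to a further step's electronic reaction energy to get the one in free energy, with a margin of 1.0 kcal/mol, that range's farthest reach from its median; a margin here is on the correction alone, not on the reaction energy's own accuracy. On this step the coarser rule gives -46.0 kcal/mol against -45.5 kcal/mol computed: 0.5 kcal/mol apart, inside the coarser rule's margin of 2.0 kcal/mol. With the class known, -64.1 kcal/mol plus 18.8 kcal/mol comes to -45.3 kcal/mol, which leaves 0.2 kcal/mol to the computed -45.5 kcal/mol, inside the class's margin of 1.0 kcal/mol; the nearer estimate is the class's.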